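Bonds to make and break in `CCC(=O)[N-:7][N+:3](C)=[CH2:2].Br[C:4]#[CH:8]>>CCC(=O)[N:7]1[N:3](C)[CH2:2][C:4](Br)=[CH:8]1`: C2-C4 and N7-C8 form, C2-N3 drops to a single bond, and C4-C8 drops to a double bond. The step drawn here, read from left to right, is a 1,3-dipolar cycloaddition of an azomethine imine to an alkyne. The azomethine imine is `[CH2:2]=[N+:3](C)[N-:7]C(=O)CC`. N7 carries the formal negative charge and, through a bond to the carbonyl carbon, the propanoyl group. N3 carries the formal positive charge and a methyl group; it is bonded to N7 and double-bonded to C2, a methylene end. The alkyne is `[CH:8]#[C:4]Br`, a two-carbon chain with bromine on C4 and hydrogen on C8. The drawn product is `CCC(=O)[N:7]1[CH:8]=[C:4](Br)[CH2:2][N:3]1C`, a five-membered ring of N7, N3, C2, C4 and C8, in which C2 is bonded to N3 and C4, and C8 is bonded to N7. The two ring nitrogens are adjacent, N7 with the propanoyl group and N3 with the methyl group, and neither carries a formal charge. As its zero a barrier has the separated molecules; a solvent model enters by single points alone, on the geometries optimised in the gas phase; the level is B3LYP-D3(BJ)/def2-SVP throughout, and the kind of energy is electronic. For this step the calculation gives a barrier of 7.0 kcal/mol in the gas phase and of 9.3 kcal/mol in a conductor-like polarizable continuum model of acetonitrile: the change of medium shifts the barrier by +2.3 kcal/mol. Across the 187 steps counted in this class, this change of medium moves the barrier by +3.1 kcal/mol in the median; +1.7 kcal/mol to +5.7 kcal/mol covers eight of ten steps; this step is one of the counted; it lies within that span. If a further step of this class is in question, to get the barrier in the conductor-like model of acetonitrile, add 3.1 kcal/mol to the one in the gas phase, plus or minus 2.6 kcal/mol, the span's greatest distance from the median; the margin tells how well the one medium's barrier can stand in for the other's, nothing on the continuum model's accuracy; at 2.6 kcal/mol the margin is over half of the median's 3.1 kcal/mol: the rule says which way the barrier shifts rather than how far. With this step's own numbers the rule reads 7.0 kcal/mol plus 3.1 kcal/mol, or 10.1 kcal/mol, while the conductor-like model of acetonitrile gives 9.3 kcal/mol, and that leaves 0.8 kcal/mol, inside the margin; without the 3.1 kcal/mol of the rule the gap is 2.3 kcal/mol.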